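The question is which bonds change in the step `[H]/[N:6]=[CH:9]/C(=C)[C:3](C)([NH2:5])[CH3:2]>>[H]/[N:5]=[C:3](\C)C(=C)[CH:9]([NH2:6])[CH3:2]`, and where its barrier stands among the steps of its class. C9-C2 and N6-H5 have to form, while C2-C3 and N5-H5 have to break. C9-N6 drops to a single bond and C3-N5 rises to a double bond. Steps of two public data sets, computed anew, with the same pattern of forming, breaking and order-changing bonds between the same elements make up its class.

The reactant is an open-chain, uncharged molecule with no ring as drawn. Its backbone runs from C9 through an unlabelled alkene carbon to C3. That central carbon bears a terminal methylene group through a double bond and has single bonds to C9 and C3. C9 is an imine carbon with one hydrogen and a double bond to N6, and N6 bears one hydrogen of its own. C3 is a saturated carbon with four neighbours, none of them hydrogen: the central carbon, the amino nitrogen N5, the methyl carbon C2 and a second methyl group that carries no label. N5 bears two hydrogens, and H5 is one of them.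

Two groups change places across this chain in the same step: the methyl group of C2 passes from C3 to C9, and H5 passes from N5 to N6. At the saddle point the six reacting atoms C9, C2, C3, N5, H5 and N6 form a ring. New in the product, an open-chain isomer of the reactant, is an imine carbon at C3, which bears the unlabelled methyl group and N5 with its one remaining hydrogen. C9 is now saturated and bears one hydrogen, the methyl group of C2 and N6 as an amino group.

Electronic energies in the gas phase, barriers from the minimum at the reactant end of the path; both levels on geometries from B3LYP-D3(BJ)/def2-SVP. Between M06-2X/def2-TZVP and ωB97M-V/def2-TZVP this step's barrier moves by +0.4 kcal/mol: from 75.6 kcal/mol to 76.0 kcal/mol. Its class, 42 steps computed alike, has a median of +0.7 kcal/mol for that change, with eight of ten from -0.6 kcal/mol to +1.6 kcal/mol: this step lies inside that span. What to allow for on a next step of this class computed alike: 1.3 kcal/mol around the barrier at M06-2X/def2-TZVP with the class's median added, as in eight of ten or more of these steps. This step's own sum, 76.3 kcal/mol, misses its barrier at ωB97M-V/def2-TZVP by 0.3 kcal/mol: within the allowance; with nothing added the two barriers lie 0.4 kcal/mol apart; this step is one of the 42 steps counted.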